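Two bonds have to break in `C[C@@H:9]1[CH:7]=[C:2](OC(F)(F)F)[CH2:1][C:4](=O)[O:5]1>>C/[CH:9]=[CH:7]/[C:2](OC(F)(F)F)=[CH2:1].O=[C:4]=[O:5]`, C1-C4 and C9-O5, and no new bond joins atoms that stand apart in the reactant.

As drawn, from left to right, this step is a retro-hetero-Diels-Alder loss of carbon dioxide from a 3,6-dihydro-2-pyranone to a diene.

The reactant `C[C@@H:9]1[CH:7]=[C:2](OC(F)(F)F)[CH2:1][C:4](=O)[O:5]1` is a cyclic ester with six ring atoms, one of them oxygen. C4 carries the carbonyl oxygen and is bonded to O5 and to the methylene carbon C1. C9 bears a methyl group and a hydrogen and is a stereocentre as drawn; its ring partners are O5 and C7. C7 bears one hydrogen and is double-bonded to C2, which carries the trifluoromethoxy group.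

Two molecules stand on the product side. One is carbon dioxide, `O=[C:4]=[O:5]`, made up of C4, O5 and the carbonyl oxygen; here O5-C4 rises to a double bond. The other is the open-chain diene `[CH2:1]=[C:2](/[CH:7]=[CH:9]/C)OC(F)(F)F`, built on the carbon chain C1, C2, C7, C9. In it C1-C2 rises to a double bond, C7-C9 rises to a double bond, and C2-C7 drops to a single bond. The methyl group on C9 and the carbon C2 stand trans across C7-C9, and the stereocentre at C9 is gone.

Reaction energies are differences between the separate, relaxed molecules of the two sides; both levels are run on one set of geometries, from B3LYP-D3(BJ)/def2-SVP; all energies are electronic energies in the gas phase.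

This step's reaction energy is 0.9 kcal/mol at B3LYP-D3(BJ)/def2-SVP and -5.4 kcal/mol at B3LYP-D3(BJ)/def2-TZVP, a shift of -6.3 kcal/mol; so the reaction energy changes sign with the level.

Among the 492 steps counted for this class, the median shift is -6.4 kcal/mol, with eight of ten between -7.1 kcal/mol and -5.9 kcal/mol; among those counted, this step lies inside that span.

On a further step of the class, take 6.4 kcal/mol off the value at B3LYP-D3(BJ)/def2-SVP, and the result estimates its reaction energy at B3LYP-D3(BJ)/def2-TZVP, with a margin of 0.7 kcal/mol, as far as that span reaches from the median; that margin is on the change of level alone.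

This step by the rule: 0.9 kcal/mol less 6.4 kcal/mol comes to -5.5 kcal/mol; the value computed at B3LYP-D3(BJ)/def2-TZVP is -5.4 kcal/mol, a gap of 0.1 kcal/mol, inside the margin.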